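`C/[CH:3]=[C:1](\C)[N:8](C)[C:9](N)=O`

You begin with the ring of four reacting atoms at the saddle point, C1, C3, C9 and N8, and you find them labelled in this reaction: `C/[CH:3]=[C:1](\C)[N:8](C)[C:9](N)=O>>C[CH:3]([C:9](N)=O)/[C:1](C)=[N:8]/C`. The class of this step gathers steps that start from one molecule, drawn from two public data sets and recomputed at one level, in each of which, as here, a carbon-carbon bond forms, a carbon-nitrogen bond breaks, a carbon-nitrogen single bond becomes a double bond and a carbon-carbon double bond becomes a single bond. For the class it counts which bonds change and which of them share an atom, nothing else in the molecule; no member has more than 10 non-hydrogen atoms. What is the reactant? It is a urea in which one nitrogen, N8, bears three carbon atoms and the other nitrogen is a plain amino group. Start at the carbon-carbon double bond between C1 and C3. C3 bears a methyl group and a hydrogen, and C1 bears a methyl group and N8. What else does N8 carry? A methyl group and the carbonyl carbon C9, which also bears the amino group and the carbonyl oxygen. Which bonds change, then? At the carbonyl carbon, N8-C9 breaks and C9-C3 forms. On the other side, N8-C1 rises to a double bond and C1-C3 drops to a single bond. What is new in the product? C3 is now a saturated carbon bearing C9, the carbon of a primary amide, and C1 and N8 are the two ends of an imine, with a methyl group on N8. Measured from the minimum at the reactant end of the path, the two barriers share one level, B3LYP-D3(BJ)/def2-SVP in the gas phase, which also gave geometries and harmonic frequencies; in this class one molecule passes through the saddle point. The zero-point energy is the vibrational energy left at absolute zero; the saddle point's share less the starting point's is added to the electronic barrier. This step's barrier: 57.7 kcal/mol in electronic energy, 55.1 kcal/mol with zero-point energy; the correction is -2.6 kcal/mol. 194 steps of the class are counted: their median correction is -2.3 kcal/mol, and four of five run from -3.1 kcal/mol to -1.6 kcal/mol; this step's correction lies inside that range. With 2.3 kcal/mol taken off, the electronic barrier met the barrier with zero-point energy within 0.8 kcal/mol in at least four of five counted steps; the same serves for a further step of the class. What the median correction gives here, 55.4 kcal/mol, misses the computed 55.1 kcal/mol by 0.3 kcal/mol: inside the margin.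

How often such an estimate holds was counted on some computed cases of the class; for further cases it may hold less often.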